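I start at the reactant end, with the two partners as drawn: `C[C:9]#[N+:4][CH2-:7].C[C:2]#[C:6]c1ccoc1>>C[C:9]1=[N:4][CH2:7][C:2](C)=[C:6]1c1ccoc1`.

I read the left side first. One partner is a short chain of C9, N4 and C7. C9 carries a methyl group and a triple bond to N4. N4 bears the formal plus charge. C7 is a methylene end joined to N4, and it bears the formal minus charge. The other partner is an alkyne. C2 carries a methyl group, C6 carries a furan ring, and the triple bond runs between C2 and C6.

Now the right side. I find a five-membered ring with one nitrogen in it. I walk round it by label: C9, N4, C7, C2, C6, and back to C9. The two methyl groups stay on C9 and C2, and the furan ring stays on C6. The formal charges are gone. So two bonds form, and I name them. C9-C6 is a new bond. C7-C2 is a new bond. C6-C2 and C9-N4 are each drawn triple on the left and double on the right.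

As drawn, from left to right, this step is a 1,3-dipolar cycloaddition of a nitrile ylide to an alkyne.

That much I can read off the drawing. The rest needs the calculation, and I fix my terms for it. The bond orders are of Wiberg's kind, in the IAO basis. Energies are given in electronic energy at B3LYP-D3(BJ)/def2-SVP in the gas phase, unless something else is named, and a barrier is counted from the complex of the two partners.

I keep my eyes on two pairs of atoms: C9 with C6, and C7 with C2. At 1% of the stretch of the path in which the bonds change the electronic energy at B3LYP-D3(BJ)/def2-SVP in the gas phase is 9.4 kcal/mol above the complex of the two partners, with C9-C6 at 2.70 Å (bond order 0.05), C7-C2 at 2.86 Å (0.06).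

Where does the transition state lie? The transition state lies at 28% of the stretch of the path in which the bonds change.

How high is that saddle point? The calculation finds a 13.1 kcal/mol barrier in electronic energy above the complex of the two partners at B3LYP-D3(BJ)/def2-SVP in the gas phase. Beside it stands a 14.3 kcal/mol barrier in electronic energy above the complex of the two partners at ωB97M-V/def2-TZVP//B3LYP-D3(BJ)/def2-SVP in the gas phase.

How far have the bond changes come at that saddle point? Judged by how far the bond changes have come at the transition state, 19% on average (under 40% early, over 60% late), the transition state is early; the per cent of the stretch says where it lies on the way, which is another measure.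

I note the shape of the profile and move on. The path has a single stage.

Where do C9-C6 and C7-C2 stand further along the stretch? At 98% of the stretch of the path in which the bonds change the electronic energy at B3LYP-D3(BJ)/def2-SVP in the gas phase is 62.0 kcal/mol below the complex of the two partners, with C9-C6 at 1.66 Å (bond order 0.96), C7-C2 at 1.56 Å (0.98).

At 98% of that stretch the path is not yet at its end: the energy there lies 23.3 kcal/mol above the minimum at the product end of the path. For the whole step the calculation gives a -85.3 kcal/mol reaction energy in electronic energy between the minima at the two ends of the path at B3LYP-D3(BJ)/def2-SVP in the gas phase.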